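Groups at the reacting atoms, straight off the drawing: `C1CC(S[C:6]([O:7][CH2:9][CH:2]=[CH2:1])=[S:4])C1>>C1CC(S[C:6](=[O:7])[S:4][CH2:1][CH:2]=[CH2:9])C1`. On the left, C6 carries S4 by a double bond, O7 by a single bond, and a second sulfur whose other substituent is a cyclobutyl group. O7 holds an allyl chain by its methylene end, C9; next comes C2, with one hydrogen, and the chain ends at C1, a terminal methylene doubly bonded to C2. Only hydrogens sit on these three carbons, apart from their bonds within the chain and the bond from C9 to O7. The reactant is an allyl xanthate.

Now the change, which is drawn as a single rearrangement. S4-C1 forms and O7-C9 breaks, and the six atoms S4, C6, O7, C9, C2 and C1 make up the ring of the transition state. In the same step, C6-O7 rises to a double bond and S4-C6 drops to a single bond, while C9-C2 rises to a double bond and C2-C1 drops to a single bond. The product is a dithiocarbonate: O7 is now a carbonyl oxygen, S4 bears the allyl chain through C1, and C9 is the new terminal methylene.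

Of this reaction's class 33 reactions are computed by us and summarised on a card (the numbers of one class's reactions, counted together); each is, as drawn, a [3,3] rearrangement of an O-allylic thiono compound to the S-allylic thiolo compound, drawn as one step; they all start from an O-allyl xanthate whose allyl part bears no group; for each the path counted is the one that passes through a boat-shaped saddle point. All energies here are electronic, at ωB97M-V/def2-TZVP//B3LYP-D3(BJ)/def2-SVP in the gas phase, and a barrier is measured from the minimum at the reactant end of the path. From 27.8 kcal/mol to 31.2 kcal/mol run the middle eight tenths of the card's barriers; the median of all is 30.0 kcal/mol. Tried on its own members, each left out in turn, the median of the others misses the calculated barrier by 1.2 kcal/mol on the mean; 85% of these estimates lie within two kcal/mol. Estimated from the other members alone, this reaction's barrier is 29.7 kcal/mol. Calculated, this reaction's barrier is 31.2 kcal/mol. That lies at the upper edge of the span of the card's middle eight tenths, within 0.1 kcal/mol of that end. By 1.5 kcal/mol the estimate is too low: a miss about as large as the card's mean error, 1.2 kcal/mol. At the saddle point, S4-C1 measures 2.58 Å to 2.69 Å in eight of ten of the card's reactions, 2.61 Å by the card's estimate and 2.58 Å in the calculation; O7-C9 measures 1.90 Å to 1.93 Å in eight of ten of the card's reactions, 1.90 Å by the card's estimate and 1.91 Å in the calculation.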